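At the top of the barrier in this step, how far have the new bonds come, and how high does that top stand? The step as drawn is `CS(=O)(=O)[N:4]=[N+:3]=[N-:5].CO[CH:8]=[CH2:9]>>CO[C@@H:8]1[N:5]=[N:3][N:4](S(C)(=O)=O)[CH2:9]1`. The step drawn here, read from left to right, is a 1,3-dipolar cycloaddition of an azide to an alkene. Here, partner A is `CS(=O)(=O)[N:4]=[N+:3]=[N-:5]`, which bears N3, N4 and N5, and partner B is `[CH2:9]=[CH:8]OC`, which bears C8 and C9.

Start with what the drawing alone gives. Two bonds form, N4-C9 and N5-C8, and they close a five-membered ring. N4-N3 drops to a single bond, and C9-C8 drops to a single bond as well. The methanesulfonyl group stands on N4 and the methoxy group stands on C8, so each partner carries a substituent directly on a reacting atom. The drawing leaves the rest open. Which of the two new bonds has come further at the saddle point? Which way do electrons move? What does each partner pay to reach that shape?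

Take the geometry next. The optimised saddle point has N4-C9 at 2.11 Å and N5-C8 at 2.24 Å at the transition state. Those two distances join different pairs of atoms, and a sceptic wants a common scale before comparing them. Bond order offers one, and here bond orders are Wiberg bond orders in the IAO basis and charges are IAO charges, at B3LYP-D3(BJ)/def2-SVP. The bond order of N4-C9 at the transition state, 0.35, and that of N5-C8, 0.32, are about the same. At the transition state, N4-C9 and N5-C8 are about equally far along.

How far along the path does that place the structure? Measured against the product, the two forming bonds have made 35% of their change in bond order on average at the transition state. The saddle point is early, and the path has a single stage.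

Now the electrons. The gap from the HOMO of partner B to the LUMO of partner A at B3LYP-D3(BJ)/def2-SVP, 4.0 eV, is smaller than the gap from the HOMO of partner A to the LUMO of partner B at B3LYP-D3(BJ)/def2-SVP, 8.9 eV. The charges give the direction directly: partner A has taken up 0.18 e of charge at the transition state.

Costs need a convention, and energies are given in electronic energy at ωB97M-V/def2-TZVP//B3LYP-D3(BJ)/def2-SVP in the gas phase and a barrier is counted from the separated molecules, unless something else is named. For the bending of each partner, the electronic distortion energy of partner A at B3LYP-D3(BJ)/def2-SVP in the gas phase, 27.3 kcal/mol, is larger than that of partner B, 9.0 kcal/mol.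

How high is the top, then? The climb comes out as a 23.7 kcal/mol barrier in electronic energy above the separated molecules at ωB97M-V/def2-TZVP//B3LYP-D3(BJ)/def2-SVP in the gas phase.

And where does the step end? The calculation closes it with a -27.5 kcal/mol reaction energy in electronic energy between the separate, relaxed molecules of the two sides at ωB97M-V/def2-TZVP//B3LYP-D3(BJ)/def2-SVP in the gas phase.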